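Two bonds have to be made in `FC(F)(F)[C:6]([CH:5]=[CH2:7])=[O:4].CCO[CH:2]=[CH2:9]>>CCO[C@H:2]1[O:4][C:6](C(F)(F)F)=[CH:5][CH2:7][CH2:9]1`: C7-C9 and O4-C2. No bond has to be broken outright; four further bonds change their order.

Which atoms carry the new bonds? In the trifluoromethyl ketone the chain O4, C6, C5, C7 runs from the carbonyl oxygen through the carbonyl carbon and on to the methylene end of the vinyl group. In the ethyl vinyl ether the two vinyl carbons are C2 and C9: C2 holds the ethoxy oxygen, and C9 is the methylene end. The new bonds tie the two ends of the chain to these two carbons.

Which way round do the two molecules join? The drawn product links the methylene end C7 to the methylene end C9 and the oxygen O4 to C2, so the carbon with the ethoxy group lies next to the ring oxygen.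

What becomes of the double bonds? Three double bonds are drawn in the reactants. C6-O4, C7-C5 and C9-C2 each drop to a single bond. C5-C6, drawn as a single bond in the ketone, rises to a double bond.

Which groups stand aside? The trifluoromethyl group on C6 and the ethyl group of the ethoxy substituent on C2 carry no changing bond, and both arrive in the product on the same atoms.

What does the product look like? It is a ring of six atoms, running O4, C2, C9, C7, C5, C6. C2 bears the ring oxygen, the ethoxy oxygen and one hydrogen, and it is a stereocentre. C6 is bound to O4 and the trifluoromethyl group and carries the ring's double bond to C5. C7 and C9 are two adjacent methylene groups.

What shape does the transition state have? There the reacting atoms form a ring of six atoms, and the shape is endo.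

Each number in a solvent rests on single points at the gas-phase geometries, in electronic energy at B3LYP-D3(BJ)/def2-SVP, and is set against the gas phase; the barrier is counted from the complex of the two partners; up to 0.5 kcal/mol counts as about the same. The calculation gives this step a barrier of 10.7 kcal/mol in the gas phase. In the conductor-like model acetonitrile lowers the barrier by 2.2 kcal/mol and toluene lowers it by 1.2 kcal/mol. In SMD acetonitrile lowers the barrier by 2.6 kcal/mol and toluene lowers it by 1.4 kcal/mol. The conductor-like model and SMD lie within 0.5 kcal/mol of each other in the barrier, for each solvent.

The charges are IAO charges. The labelled atoms are the carbonyl oxygen O4, the carbonyl carbon C6, the vinyl carbons C5 and C7 of the ketone and the vinyl carbons C2 and C9 of the ether: at them C7-C9 and O4-C2 form, C5-C6 rises to a double bond, and C7-C5, C6-O4 and C9-C2 each drop to a single bond. At the transition state the labelled atoms bear 0.12 e more charge, signs aside, than at the reactant end of the path. In every 100 steps computed alike whose labelled atoms bear over 0.10 e more charge, signs aside, at the transition state, acetonitrile in the conductor-like model lowers the barrier in 64, raises it in 16 and leaves it about the same in 20: this step belongs to the 64 with the lower barrier; in SMD acetonitrile lowers this step's barrier.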